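What sits at the reacting atoms of `C[N:9](N[CH:1]=[O:3])[C:4]#N>>C[N:9]1N[C@@H:1]1[O:3][C:4]#N`? N9 carries a methyl group, a cyano group through C4, and a nitrogen with one hydrogen; that second nitrogen bears the formyl group of C1 and O3.

The class of this step gathers steps that start from one molecule, drawn from two public data sets and recomputed at one level, in each of which, as here, a carbon-nitrogen bond forms, a carbon-oxygen bond forms, a carbon-nitrogen bond breaks and a carbon-oxygen double bond becomes a single bond. The sorting looks at the changing bonds and at which of them share an atom, at nothing beyond in the molecule; the members hold up to 9 non-hydrogen atoms.

Which atoms take part? Four of them: N9, C1, O3 and C4. C1 is the formyl carbon, with one hydrogen and a double bond to O3. C4 is the cyano carbon, with a triple bond to its own nitrogen and a single bond to N9.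

Which bonds change? N9-C1 forms, between the two ends of the chain that runs through the second nitrogen. C4-O3 forms as well. N9-C4 breaks, and C1-O3 drops to a single bond. At the saddle point N9, C1, O3 and C4 form a ring of four atoms.

What is new in the product, `C[N:9]1N[C@@H:1]1[O:3][C:4]#N`? It holds a three-membered ring of N9, C1 and the second nitrogen. N9 now bears C1 in place of the cyano group. C1 is a stereocentre as drawn, with one hydrogen, two nitrogens and O3 on it. O3 now bears the cyano group.

B3LYP-D3(BJ)/def2-SVP, gas phase, for energies, geometries and harmonic frequencies alike; in this class one molecule passes through the saddle point, and both barriers count from the minimum at the reactant end of the path. A barrier with zero-point energy is the electronic barrier plus the change in the energy that vibrations retain at absolute zero. For this step the calculation gives 82.8 kcal/mol in electronic energy and 82.0 kcal/mol with zero-point energy: its correction is -0.8 kcal/mol. Over 104 counted steps of the class: a median correction of -1.8 kcal/mol, -3.2 kcal/mol to -0.8 kcal/mol for four in five; this step's correction lies at the upper end of that range. To estimate a further step of this class, take 1.8 kcal/mol off its electronic barrier and expect to be within 1.4 kcal/mol, as for at least four in five counted steps. Here: 82.8 kcal/mol less 1.8 kcal/mol leaves 81.0 kcal/mol, against 82.0 kcal/mol computed: 1.0 kcal/mol apart, inside the margin.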